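I start with the drawing, and I read it atom by atom: `C[C:2]1=[CH:6][S:7][C@H:5]1F>>C/[C:2]([CH:6]=[S:7])=[CH:5]\F`. The reactant is a ring of four atoms, with one double bond in it. C5 carries the fluorine and one hydrogen, and the drawing marks it as a stereocentre. C2 is its neighbour in the ring and carries the methyl group. C6 carries one hydrogen. S7 carries no group and is bonded to C5 and to C6.

The step drawn here, read from left to right, is a four-electron ring opening of a 2H-thiete.

Now I compare the two sides of the arrow. On the right, S7 is bonded to C6 alone. So S7-C5 breaks, and no other link between atoms is lost. Nothing forms between two atoms that were apart on the left. The double bonds move. S7-C6 rises to a double bond. C2-C5 rises to a double bond. C6-C2 drops to a single bond. The fluorine stays on C5, the methyl group stays on C2, and C6 keeps its hydrogen. The chain on the right runs S7, C6, C2, C5. I commit to that reading of the bonds.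

What do I want from the path? A height, a place, and the state of S7-C5 at the top. I fix the terms for that. For the energies, here the level is B3LYP-D3(BJ)/def2-SVP in the gas phase, energies are told in electronic energy and a barrier is measured from the minimum at the reactant end of the path, save where something else is named. For the bonds, bond orders are Wiberg bond orders in the IAO basis.

I walk from the ring toward the open chain. The path runs in one stage.

Where does the transition state lie? The transition state lies at 54% of the stretch of the path in which the bonds change. I look at S7-C5 there. The point at 54% of the stretch of the path in which the bonds change has an electronic energy at B3LYP-D3(BJ)/def2-SVP in the gas phase of 16.3 kcal/mol above the minimum at the reactant end of the path, with 2.43 Å for S7-C5 (bond order 0.55).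

How high is that climb? The calculation gives a 16.3 kcal/mol barrier at B3LYP-D3(BJ)/def2-SVP in the gas phase, in electronic energy, above the minimum at the reactant end of the path. Right beside it stands a 22.6 kcal/mol barrier at ωB97M-V/def2-TZVP//B3LYP-D3(BJ)/def2-SVP in the gas phase, in electronic energy, above the minimum at the reactant end of the path.

How far has the breaking bond come at the transition state? Early or late is judged here by the bond order: the breaking bond has come 49% of its way at the transition state (early under 40%, late over 60%), which makes it central; the place on the way, in per cent of the stretch, is a second measure.

Where on the stretch is S7-C5 midway in its change? S7-C5 is half changed at 55% of the stretch of the path in which the bonds change.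

I keep my eye on S7 and C5 for one more point. The point at 97% of the stretch of the path in which the bonds change has an electronic energy at B3LYP-D3(BJ)/def2-SVP in the gas phase of 4.9 kcal/mol above the minimum at the reactant end of the path, with 2.77 Å for S7-C5 (bond order 0.18). At 97% of that stretch the path is not yet at its end: the energy there lies 14.4 kcal/mol above the minimum at the product end of the path. The step comes out with a -9.5 kcal/mol reaction energy at B3LYP-D3(BJ)/def2-SVP in the gas phase, in electronic energy, between the minima at the two ends of the path. With the geometries unchanged, a better level, ωB97M-V/def2-TZVP, gives this step a reaction energy of -2.5 kcal/mol.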